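What can be read off the drawings alone? The methyl member is drawn as `C[C@@:8]12[N:3]=[N:2][C@@H:10]([N:5]=[N:4]1)[C:7](C)=[CH:1]2>>C[c:8]1[n:3][n:2][cH:10][c:7](C)[cH:1]1.[N:5]#[N:4]`, and the ethoxy member starts from `CCOC1=[CH:1][C@:8]2(C)[N:3]=[N:2][C@H:10]1[N:5]=[N:4]2`. In both reactants, C8 carries a methyl group and is bonded to N3, N4 and C1. C10 carries a hydrogen and is bonded to N2, N5 and C7. The bonds C8-N4 and N5-C10 break, N4 and N5 leave as dinitrogen, and the ring that stays behind holds N2 and N3. The one change is the group on C7, methyl in one member and ethoxy in the other. C7 stands on neither breaking bond, but it is the neighbour of C10, which loses N5, and it is doubly bonded to C1.

What should a group in that position do? The forecaster reasoned that the carbon framework would become slightly electron poor as the nitrogen left. It argued, mistakenly, that the ethoxy group would push density through the alkene toward C10 as N5-C10 stretched; a donor on C7 pushes it toward C1 instead. The forecaster thought that a methyl group would do much less. The forecaster also expected the ethoxy group to stabilise the reactant somewhat, which would offset part of the help. It concluded that the ethoxy member would have the lower barrier, by a small gap.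

The level is ωB97M-V/def2-TZVP//B3LYP-D3(BJ)/def2-SVP in the gas phase, the energies are given in electronic energy and a barrier is counted from the reactant at its lowest located minimum, unless something else is named. On the direction of the effect, the blind forecast that the ethoxy member would have the lower barrier does not hold: the barrier in electronic energy above the reactant at its lowest located minimum at ωB97M-V/def2-TZVP//B3LYP-D3(BJ)/def2-SVP in the gas phase for the ethoxy member, 3.3 kcal/mol, is higher than that for the methyl member, 2.1 kcal/mol. The blind forecast of 1.2 kcal/mol for the gap by which the ethoxy member would lie below the other, both barriers taken in electronic energy above the reactant at its lowest located minimum at ωB97M-V/def2-TZVP//B3LYP-D3(BJ)/def2-SVP in the gas phase, came out 2.4 kcal/mol too large.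

What, then, separates the two members? The barrier in electronic energy above the reactant at its lowest located minimum at ωB97M-V/def2-TZVP//B3LYP-D3(BJ)/def2-SVP in the gas phase of the ethoxy member lies 1.2 kcal/mol above that of the methyl member.

The next thing to know is what happens at each transition state. By bond order is meant the Wiberg bond order in the IAO basis, at B3LYP-D3(BJ)/def2-SVP. The inquiry starts at C10, the neighbour of C7: does N5-C10 run ahead of C8-N4 in either member? At the transition state of the methyl member, C8-N4 and N5-C10 are about equally far along, and C8-N4 and N5-C10 are about equally far along at the transition state of the ethoxy member.

Where on the path does each saddle point stand? The transition state is early in both members.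

How far have the two breaking bonds come, member against member? The two members are about the same in the mean share of their change in bond order that the two breaking bonds have made, the share of its change in bond order that C8-N4 has made, the share of its change in bond order that N5-C10 has made and the synchronicity, all at the transition state.

And where does the step end, once dinitrogen has gone? The reaction energy in electronic energy between the separate, relaxed molecules of the two sides at ωB97M-V/def2-TZVP//B3LYP-D3(BJ)/def2-SVP in the gas phase for the methyl member, -61.2 kcal/mol, is higher than that for the ethoxy member, -63.1 kcal/mol.

What do the barriers look like at the level of the geometries? The barrier in electronic energy above the reactant at its lowest located minimum at B3LYP-D3(BJ)/def2-SVP in the gas phase for the methyl member, 1.1 kcal/mol, and that for the ethoxy member, 2.0 kcal/mol, are about the same.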